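Which bonds change in the reaction `CC(=O)[N-:1][N+:2](C)=[CH2:3].CN(C)C(=O)[C:5]#[CH:6]>>CC(=O)[N:1]1[N:2](C)[CH2:3][C:5](C(=O)N(C)C)=[CH:6]1`, and what do its barriers say for a next step of its class?

In `CC(=O)[N-:1][N+:2](C)=[CH2:3]`, N1 carries the negative charge and an acetyl group, N2 carries the positive charge and a methyl group, and C3 is a methylene end joined to N2 by a double bond. In `CN(C)C(=O)[C:5]#[CH:6]`, C5 bears the dimethylamide group and is triply bonded to C6, which bears one hydrogen. The step drawn here, read from left to right, is a 1,3-dipolar cycloaddition of an azomethine imine to an alkyne.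

Two bonds form: C3-C5 joins the methylene end to the alkyne carbon with the dimethylamide group, and N1-C6 joins the acetylated nitrogen to the alkyne carbon with the hydrogen. C3-N2 drops to a single bond. C5-C6, triple in the alkyne, is double in the product. The product `CC(=O)[N:1]1[N:2](C)[CH2:3][C:5](C(=O)N(C)C)=[CH:6]1` has a new five-membered ring, neutral as drawn, in which C3 is a saturated methylene.

Both barriers are electronic energies in the gas phase, counted from the separated molecules, on geometries from B3LYP-D3(BJ)/def2-SVP. 8.2 kcal/mol at M06-2X/def2-TZVP, 7.7 kcal/mol at ωB97M-V/def2-TZVP: this step's barrier moves by -0.5 kcal/mol between the two. Over 54 steps of the class, computed alike, that change has a median of -0.8 kcal/mol; its middle eight tenths run from -1.3 kcal/mol to -0.4 kcal/mol: this step lies inside that span. What carries over to a next step computed alike is the barrier at M06-2X/def2-TZVP plus the class's median, with an allowance of 0.5 kcal/mol, as an estimate of the barrier at ωB97M-V/def2-TZVP: eight of ten or more of the counted steps lay inside. This step's own barriers, 8.2 kcal/mol at M06-2X/def2-TZVP and 7.7 kcal/mol at ωB97M-V/def2-TZVP, differ by 0.5 kcal/mol; the class's median added gives a sum of 7.4 kcal/mol, 0.3 kcal/mol away: within the allowance. The 54 steps counted do not include this step.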